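`[C-:4]#[O+:9].C=[C:2](C#N)[NH:1]C`

Question: what does it do to the barrier of carbon monoxide insertion into an enamine when the group on C2 is changed from hydroxymethyl to cyano?

Read the structures as drawn. In the cyano member the reaction is `[C-:4]#[O+:9].C=[C:2](C#N)[NH:1]C>>C=[C:2](C#N)[C:4](=[O:9])[NH:1]C`, and in the hydroxymethyl member it is `[C-:4]#[O+:9].C=[C:2](CO)[NH:1]C>>C=[C:2](CO)[C:4](=[O:9])[NH:1]C`. C2 is one carbon of the terminal double bond, and it bears the methylamino nitrogen N1 and the group that varies. Carbon monoxide brings C4 and O9. Between reactants and product C4-C2 forms, N1-C4 forms and N1-C2 breaks, and the three reacting atoms make a ring of three at the transition state. The varied group therefore sits directly on an atom that receives one bond and gives up another. Nothing else differs between the two members.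

The forecaster reasoned that C4 attacks C2 with its lone pair as a nucleophile. It thought that the decisive point would be how readily C2 takes up electron density and how readily N1 lets go of C2. The forecaster pictured the cyano group as an acceptor joined to the double bond, and mistook it for one that would make C2 electrophilic, though such an acceptor has that effect chiefly on the far, terminal carbon. It reasoned that charge building up around C2 at the transition state would be drained into the cyano group. For the hydroxymethyl group the forecaster assumed a saturated and weakly donating substituent, so that C2 would resist the approach of C4. From this the forecaster concluded that the cyano member would need the smaller activation energy, and it expected a definite gap between the two.

Now the energies, for which the level is B3LYP-D3/TZVP in the gas phase and the energies are given in electronic energy, unless something else is named; a barrier is counted from the separate reactants, each as the data set optimised it on its own. The energies are the RGD1 data set's own, at B3LYP-D3/TZVP; the set assigned each saddle point to its reaction with a trained classifier and reports no path followed from any of them at a DFT level; bond orders and charges are ours, at B3LYP-D3(BJ)/def2-SVP on the data set's geometries. For the pair the calculation gives this result: the barrier in electronic energy at B3LYP-D3/TZVP in the gas phase (above the separate reactants, each as the data set optimised it on its own) of the cyano member lies 1.3 kcal/mol above that of the hydroxymethyl member. On the two barriers side by side: the blind forecast that the cyano member would have the lower barrier does not hold: the barrier in electronic energy at B3LYP-D3/TZVP in the gas phase (above the separate reactants, each as the data set optimised it on its own) for the cyano member, 78.4 kcal/mol, is higher than that for the hydroxymethyl member, 77.1 kcal/mol. On the size of the gap: the blind forecast of 4.0 kcal/mol for the gap by which the cyano member would lie below the other, both barriers taken in electronic energy at B3LYP-D3/TZVP in the gas phase (above the separate reactants, each as the data set optimised it on its own), came out 5.3 kcal/mol too large.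

Next the two transition states, set side by side; the charges are IAO charges and the bond orders are of Wiberg's kind, in the IAO basis, at B3LYP-D3(BJ)/def2-SVP on the data set's geometries. On their position between the two sides the calculation finds that the transition state is central in both members. For the three changing bonds and for N1 it finds that the two members are about the same in the share of its change in bond order that C4-C2 has made, the share of its change in bond order that N1-C4 has made, the share of its change in bond order that N1-C2 has made and the charge on N1, all at the transition state. The varied group stands on C2. For that atom the calculation finds that the charge on C2 at the transition state of the cyano member, 0.06 e, is more negative than that at the transition state of the hydroxymethyl member, 0.09 e. The partner of C2 in the new carbon-carbon bond is C4, and there the charge on C4 at the transition state of the hydroxymethyl member, 0.19 e, is more negative than that at the transition state of the cyano member, 0.22 e. What remains is the product side, where the reaction energy in electronic energy at B3LYP-D3/TZVP in the gas phase (between the molecules of the two sides, each as the data set optimised it on its own) for the hydroxymethyl member, -23.3 kcal/mol, and that for the cyano member, -24.0 kcal/mol, are about the same.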